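When people quote "the barrier" for this ring closure, which number do they mean?

Let us start with the drawing, `[OH+]=C([CH:7]=[CH2:4])[C:5](Br)=[CH2:9]>>OC1=[C:5](Br)[CH2:9][CH2:4][CH+:7]1`. The reactant `[CH2:4]=[CH:7]C(=[OH+])[C:5](=[CH2:9])Br` has a central carbon that carries a positively charged hydroxyl oxygen, and that carbon holds two arms. On one side stands C7, which bears a hydrogen and is doubly bonded to the methylene end C4. On the other side stands C5, which bears the bromine and is doubly bonded to the methylene end C9. The bromine therefore sits on a carbon right next to one of the reacting ends, and the hydroxyl-bearing carbon is a neighbour of both C5 and C7.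

The new bond C4-C9 forms between the two methylene ends. C4-C7 drops to a single bond, and C5-C9 drops to a single bond. The carbon-oxygen bond also drops to a single bond, and the bond from the hydroxyl-bearing carbon to C5 rises to a double bond. The product `OC1=[C:5](Br)[CH2:9][CH2:4][CH+:7]1` holds a five-membered ring. Its positive charge is drawn on C7.

Two questions are now open. From which point is the climb to the saddle point counted? And how much does the figure move when the level changes?

Unless something else is named, an energy here is an electronic energy at ωB97M-V/def2-TZVP on geometries from B3LYP-D3(BJ)/def2-SVP in the gas phase, and a barrier is counted from the reactant at its lowest located minimum. Counted that way, the ring closure has a barrier in electronic energy above the reactant at its lowest located minimum at ωB97M-V/def2-TZVP//B3LYP-D3(BJ)/def2-SVP in the gas phase that comes to 19.5 kcal/mol.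

The path itself starts from a minimum at its reactant end, and this minimum is a starting point of its own. For the same saddle point, the calculation has a barrier in electronic energy above the minimum at the reactant end of the path at ωB97M-V/def2-TZVP//B3LYP-D3(BJ)/def2-SVP in the gas phase that comes to 14.0 kcal/mol.

Now keep the structures and change the level. With the saddle point and the minima on both sides kept as optimised at B3LYP-D3(BJ)/def2-SVP, the barrier in electronic energy above the reactant at its lowest located minimum in the gas phase comes to 19.7 kcal/mol at B3LYP-D3(BJ)/def2-SVP, 19.2 kcal/mol at M06-2X/6-31G(d), 16.7 kcal/mol at PBE0-D3(BJ)/def2-TZVP and 19.5 kcal/mol at ωB97M-V/def2-TZVP.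

Each shift can be read against the level of the geometries. Going from B3LYP-D3(BJ)/def2-SVP to M06-2X/6-31G(d)//B3LYP-D3(BJ)/def2-SVP, in electronic energy in the gas phase, moves the barrier, counted from the reactant at its lowest located minimum, by 0.6 kcal/mol, which counts as about the same. Going from B3LYP-D3(BJ)/def2-SVP to PBE0-D3(BJ)/def2-TZVP//B3LYP-D3(BJ)/def2-SVP, in electronic energy in the gas phase, lowers the barrier, counted from the reactant at its lowest located minimum, by 3.1 kcal/mol.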